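In the reaction as drawn, `c1coc([C:8]2=[CH:3][C@@H:1]3[CH:4]=[CH:6][C@H:10]2[CH2:7][CH2:2]3)c1>>c1coc(-[c:8]2[cH:10][cH:6][cH:4][cH:1][cH:3]2)c1.[CH2:7]=[CH2:2]`, a furan ring sits on C8, joined through its carbon next to oxygen, and C8 is bonded directly to C10, one of the reacting atoms. As drawn, from left to right, this step is a retro-Diels-Alder loss of an alkene from a bicyclooctadiene to an arene. The reactant `[CH:4]1=[CH:6][C@H:10]2[CH2:7][CH2:2][C@@H:1]1[CH:3]=[C:8]2c1ccco1` is a bicyclic hydrocarbon carrying that furan, with C1 and C10 as its two ring-junction carbons, each bearing one hydrogen. Three bridges span these junctions: one holds the C3-C8 double bond, one holds the C6-C4 double bond, and one is the saturated pair of methylene groups C2 and C7, with C2 on C1 and C7 on C10. The product side holds two molecules: `[cH:4]1[cH:6][cH:10][c:8](-c2ccco2)[cH:3][cH:1]1`, a furan bearing a phenyl group, and ethene, `[CH2:7]=[CH2:2]`. The bonds C10-C7 and C1-C2 break, and C2-C7 rises to a double bond, which makes C2 and C7 the two carbons of ethene. The six carbons C1, C3, C8, C10, C6 and C4 make up the new benzene ring, with C8 as its point of attachment to the furan. C10-C8, C10-C6, C1-C3 and C4-C1 gain double-bond character, and the drawn double bonds C3-C8 and C6-C4 become ring bonds of the benzene. The comparison is of electronic energies in the gas phase; both levels are run on one set of geometries, from B3LYP-D3(BJ)/def2-SVP; each reaction energy is taken between the separate, relaxed molecules of the two sides. This step's reaction energy is -1.4 kcal/mol at B3LYP-D3(BJ)/def2-SVP and 2.4 kcal/mol at ωB97M-V/def2-TZVP, a shift of +3.8 kcal/mol; so the reaction energy changes sign with the level. For this class (174 counted steps), shifts run from +2.5 kcal/mol to +5.3 kcal/mol in eight cases of ten, with a median of +3.6 kcal/mol; among those counted, this step lies inside that span. On a further step of the class, add 3.6 kcal/mol to its reaction energy at B3LYP-D3(BJ)/def2-SVP to estimate the one at ωB97M-V/def2-TZVP, allowing 1.7 kcal/mol (how far that span reaches from its median); that margin is on the change of level alone. For this step the rule yields -1.4 kcal/mol plus 3.6 kcal/mol, that is 2.2 kcal/mol, against 2.4 kcal/mol at ωB97M-V/def2-TZVP; the two values lie 0.2 kcal/mol apart, inside the margin; the rule aside, 3.8 kcal/mol separates the value at B3LYP-D3(BJ)/def2-SVP from the value at ωB97M-V/def2-TZVP.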